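Let us put the structures on the board and read them before anything else. We draw the 1,3-dioxolan-2-yl member as `C/[C:9]([CH-:1][N+:7]#[C:8]C1OCCO1)=[N:6]\C1CC1>>C[c:9]1[cH:1][n:7][c:8](C2OCCO2)[n:6]1C1CC1`. The chain runs from C8 through N7, C1 and C9 to N6. N6 carries a cyclopropyl group, C9 carries a methyl group, and C8 carries the group that we vary. The methoxymethyl member starts from `COC[C:8]#[N+:7][CH-:1]/[C:9](C)=[N:6]/C1CC1`, with the same chain, the same cyclopropyl group and the same methyl group. The one bond drawn as new is C8-N6, and it closes a ring through N7, C1 and C9. The varied group therefore stands directly on an atom of the new bond, with N6 at the other end.

What questions does this leave us with? How high is the barrier in each member? What do C8 and N6 look like at each transition state? Where does each reaction end?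

We need our conventions on the board now: here the level is ωB97M-V/def2-TZVP//B3LYP-D3(BJ)/def2-SVP in the gas phase, energies are told in electronic energy and a barrier is measured from the reactant at its lowest located minimum, save where something else is named. For the height of the barrier, from the methoxymethyl member to the 1,3-dioxolan-2-yl member the barrier in electronic energy above the reactant at its lowest located minimum at ωB97M-V/def2-TZVP//B3LYP-D3(BJ)/def2-SVP in the gas phase goes up by 3.1 kcal/mol, from 1.6 kcal/mol to 4.7 kcal/mol.

Now we turn to the two saddle points. Charges are IAO charges and bond orders are Wiberg bond orders in the IAO basis, at B3LYP-D3(BJ)/def2-SVP. On their position along the path, the transition state is early in both members.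

We take the new bond atom by atom, starting where the group was changed. What charge does the carbon end carry? In the calculation, the charge on C8 at the transition state of the 1,3-dioxolan-2-yl member, 0.01 e, is more negative than that at the transition state of the methoxymethyl member, 0.04 e.

Then we move across to the nitrogen end of C8-N6. For this atom, the charge on N6 at the transition state of the methoxymethyl member, -0.32 e, and that at the transition state of the 1,3-dioxolan-2-yl member, -0.30 e, are about the same.

Next we follow the rest of the chain to the drawn product. N7-C8 drops from a triple to a double bond, C1-C9 gains double-bond character, and C9-N6 drops to a single bond. Where does each member arrive? For the whole step, the reaction energy in electronic energy between the reactant and the product, each at its lowest located minimum at ωB97M-V/def2-TZVP//B3LYP-D3(BJ)/def2-SVP in the gas phase for the methoxymethyl member, -64.6 kcal/mol, and that for the 1,3-dioxolan-2-yl member, -65.3 kcal/mol, are about the same.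

One more look at the barriers, now at the level of the geometries: the barrier in electronic energy above the reactant at its lowest located minimum at B3LYP-D3(BJ)/def2-SVP in the gas phase for the 1,3-dioxolan-2-yl member, 4.4 kcal/mol, is higher than that for the methoxymethyl member, 2.5 kcal/mol.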